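We start with what is on the board before anything changes: `N#CC[N:4]=[N+:7]=[N-:6].CN(C)[CH:1]=[CH2:9]>>CN(C)[C@H:1]1[N:6]=[N:7][N:4](CC#N)[CH2:9]1`. On the left we have an azide, three nitrogens in a row, carrying a cyanomethyl group, and beside it an alkene with a dimethylamino group on one of its two carbons. On the right stands a ring of five atoms. Two bonds form, N4-C9 and N6-C1. For the starting point of the computed path, the reactant end of the path is one complex in which the two partners lie side by side.

Reactant end of the path, transition state, product end: in that order, the Wiberg orders (IAO basis, at B3LYP-D3(BJ)/def2-SVP) of the bonds that change: N4-C9 0.00, 0.37, 0.98; N6-C1 0.00, 0.29, 0.94; N4-N7 1.52, 1.35, 1.11; C9-C1 1.74, 1.44, 0.97; N7-N6 2.32, 2.08, 1.84.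

Over the bonds that form or break (N4-C9 and N6-C1), and not over those that only change their order, the synchronicity at the transition state comes to 0.90; at 1 all of them would have gone through the same share of their change in bond order.

Atom by atom, the IAO charge, at B3LYP-D3(BJ)/def2-SVP, in e at the reactant end of the path, the transition state, the product end: N4 -0.28, -0.21, -0.12; N7 0.33, 0.15, -0.03; N6 -0.17, -0.21, -0.20; C9 -0.45, -0.29, -0.18; C1 -0.03, -0.03, 0.06.

N7 is the middle nitrogen of the azide, the one drawn with the formal positive charge, and it sits between N4 and N6. In the calculation, on the way to the transition state N7 has become more negative by 0.18 e: the largest such shift among the labelled atoms. C9 is the methylene end of the alkene, the carbon that bears only hydrogens; its neighbour C1 holds the dimethylamino group. Here we see that among the labelled atoms C9 has become more positive by 0.16 e on the way to the transition state, more than any other.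

Of the whole shift in charge on the labelled atoms about half lies before the transition state.

Reactant end of the path, transition state, product end: in that order, the sum of the Wiberg orders of the changing bonds that end at one atom: N7 (N4-N7 and N7-N6): 3.84, 3.43, 2.95, the transition state's neither the lowest nor the highest of the three by as much as 0.10; C9 (N4-C9 and C9-C1): 1.74, 1.81, 1.95, the transition state's neither the lowest nor the highest of the three by as much as 0.10.

For the closing of the ring between the azide and the alkene the calculation gives a barrier of 21.2 kcal/mol in electronic energy above the separated molecules at ωB97M-V/def2-TZVP//B3LYP-D3(BJ)/def2-SVP in the gas phase.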